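At the reactant end of the path, before any bond has started to change, there is one molecule, `Cn1nnc(-c2ccccc2[N+](=O)[O-])n1`, and the whole step as drawn is `C[n:7]1[n:5][n:1][c:2](-c2ccccc2[N+](=O)[O-])[n:6]1>>C[N-:7][N+:6]#[C:2]c1ccccc1[N+](=O)[O-].[N:5]#[N:1]`.

As drawn, from left to right, this step is a loss of dinitrogen from a 2,5-disubstituted tetrazole to a nitrile imine.

What is the reactant? It is a tetrazole: a ring of five atoms, four of them nitrogen and one of them carbon. The labelled structure `C[n:7]1[n:5][n:1][c:2](-c2ccccc2[N+](=O)[O-])[n:6]1` gives the order round the ring: N7 is joined to N5, N5 to N1, N1 to C2, C2 to N6, and N6 back to N7.

What sits on the ring? N7 carries a methyl group. C2 carries a phenyl ring, and that phenyl ring bears a nitro group on the carbon next to the one attached to C2. N1, N5 and N6 carry no substituent. N6 stands between the two substituted ring atoms on one side, and the pair N5 and N1 stands between them on the other.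

Which bonds break? There are two, both in the ring. C2-N1 breaks, and N7-N5 breaks. Each of them ties one atom of the unsubstituted pair to the rest of the ring, and no new bond forms between atoms that were apart. Cutting the two sets the pair free as a molecule of its own.

What becomes of the bonds that stay? N5-N1 remains and is the triple bond of `N#N`. C2-N6 remains as well and is drawn as a triple bond in `C[N-][N+]#Cc1ccccc1[N+](=O)[O-]`.

What is left of the ring? An open chain of three atoms: C2, N6 and N7. C2 still bears the nitro-substituted phenyl ring, and N7 still bears the methyl group. As drawn, N6 carries a formal positive charge and N7 a formal negative charge. The nitro group keeps its own formal charges on both sides of the arrow.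

One molecule has become two. How far along the path from the tetrazole to these two products does the saddle point lie?

Energies are electronic, at B3LYP-D3(BJ)/def2-SVP in the gas phase, counted from the minimum at the reactant end of the path; how far a bond has come means the share made of its change in Wiberg bond order between the path's two ends. 42.7 kcal/mol is the barrier, +17.6 kcal/mol the reaction energy. At the saddle point C2-N1 measures 1.80 Å (bond order 0.53) and N7-N5 measures 2.15 Å (bond order 0.33). There the two breaking bonds have come 68% of their way on the mean; in its class, 74 steps computed alike, the median is 68% and eight of ten lie between 67% and 71%: this step lies at that median. Cut in two at their median reaction energy, +20.4 kcal/mol, these steps stand so: the less uphill half has its saddle points at a median of 68%, the other half at 69%: within a point of each other: in this class the two halves do not part; this step is of the less uphill half. From class to class: of the 87 classes computed alike, the third whose median reaction energies are the most downhill (-107.9 kcal/mol to -31.5 kcal/mol) has its classes' saddle points at a median of 27%, the middle third 39%, the third at the uphill end (-9.5 kcal/mol to +39.7 kcal/mol) 51%; this step's class, at +20.4 kcal/mol, is of the last third; for related steps textbooks know this direction, the more downhill the earlier the saddle point, as the Hammond postulate. A next step of this step's class has 3 points to allow for around the class's median: eight of ten or more of its steps keep within that.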